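Notes for later use.

Bonds to make and break in `COC(=O)[C:6]1=[CH:9][C@H:10]2[C:2](=O)[O:1][C@@H:5]1[CH:4]=[C:7]2C(F)F>>COC(=O)[c:6]1[cH:9][cH:10][c:7](C(F)F)[cH:4][cH:5]1.O=[C:2]=[O:1]`: C10-C2 and C5-O1 break, and no bond has to be made between atoms that start out unbonded.

The step drawn here, read from left to right, is a retro-Diels-Alder loss of carbon dioxide from the bicyclic adduct of a 2-pyrone and an alkyne.

The left side is one bicyclic molecule. Its six-membered carbocycle runs through C6, C9, C10, C7, C4 and C5, and C10 and C5 are the bridgeheads. A two-atom lactone bridge spans them: C2 is bonded to C10 and carries the carbonyl oxygen, while O1 is bonded to C5. Each bridgehead bears one hydrogen and is a stereocentre.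

The right side is two molecules. One is carbon dioxide, made up of the whole bridge: C2, its carbonyl oxygen and O1, with O1-C2 rising to a double bond. The other is a methyl benzoate with a difluoromethyl group para to the ester, and it has no stereocentre. C10 and C5 are ring carbons of this benzene ring, each with its hydrogen.

C10-C9, C10-C7, C6-C5 and C5-C4 are drawn single on the left and are benzene ring bonds on the right. C9-C6 and C7-C4 are drawn double on the left and are benzene ring bonds on the right.

The methyl ester sits on C6, next to C5, where the carbon-oxygen bond breaks. The difluoromethyl group sits on C7, next to C10, where the carbon-carbon bond breaks.

Throughout this class one molecule becomes two; the two reaction energies told here are taken between the separate, relaxed molecules of the two sides, as the product side's energy less the reactant side's; geometries, harmonic frequencies and energies are all computed at B3LYP-D3(BJ)/def2-SVP in the gas phase; each species counts as an ideal gas at 1 atm, 298.15 K.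

A correction of -13.6 kcal/mol leads from this step's reaction energy of -47.2 kcal/mol in electronic energy to -60.8 kcal/mol in free energy.

By itself the entropy term is -12.5 kcal/mol: each of the two products has translation and rotation of its own, where the one reactant had a single share; the remaining -1.1 kcal/mol of the correction comes from zero-point energy and thermal enthalpy.

Across all classes, over 8,144 computed steps in which one molecule becomes two (none larger than 24 non-hydrogen atoms), the corrections centre on a median of -15.1 kcal/mol, with four in five between -17.1 kcal/mol and -13.3 kcal/mol; a step of an unknown class can go by this: take 15.1 kcal/mol off its electronic reaction energy, give or take 2.0 kcal/mol. The margin is too narrow for some kinds of splitting, though, which take off about 18 kcal/mol.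

Within the class, over 367 counted steps, the correction has its median at -13.5 kcal/mol; -14.4 kcal/mol to -12.9 kcal/mol holds four of five; this step lies inside that range.

The reaction energy in free energy of a further step of this class is estimated by its electronic reaction energy less 13.5 kcal/mol, the margin being 0.9 kcal/mol, as far as that range reaches from the median; it is the correction's spread that the margin measures: how accurate the reaction energy is at this level is another matter.

Worked on this step, the rule by the count of molecules gives -62.3 kcal/mol; computed: -60.8 kcal/mol; 1.5 kcal/mol apart, inside the count's margin of 2.0 kcal/mol.

Worked with the class's median, -47.2 kcal/mol less 13.5 kcal/mol comes to -60.7 kcal/mol, 0.1 kcal/mol from the computed -60.8 kcal/mol, inside the class's margin of 0.9 kcal/mol; here the class's rule comes nearer.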